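`N#CC[CH2:9][CH2:7][O:2][CH:6]=[O:3]`

The ring of atoms in which the bonds change has six members at the saddle point, H9, O3, C6, O2, C7 and C9, and it belongs to this reaction: `N#CC[CH2:9][CH2:7][O:2][CH:6]=[O:3]>>N#CC[CH:9]=[CH2:7].[O:2]=[CH:6][OH:3]`. The step drawn here, read from left to right, is an ester pyrolysis (syn elimination of an acid from a carboxylic or carbonic ester). On the left stands one molecule, the ester `N#CCCCOC=O`, a formate on a chain of three methylene groups that ends in a cyano group. On the right stand two molecules, the alkene `C=CCC#N`, which keeps the cyano group, and formic acid `O=CO`.

Walk round the ring from the hydrogen. H9 sits on C9 in the ester and on O3 in the acid. The H9-C9 bond breaks and the H9-O3 bond forms. O3 is the doubly bonded oxygen of the formyl group in the ester and the hydroxyl oxygen in the acid. The C6-O3 bond drops to a single bond. On the other side of C6, the O2-C6 bond rises to a double bond. O2 is the oxygen that links the formyl carbon to the chain, and the C7-O2 bond breaks, which parts the acid from the carbon chain. C7 and C9 stay joined, and the C9-C7 bond rises to a double bond. Of the six bonds that change, one forms, two break and three change their order.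

Now the groups at the reacting atoms. C6 carries one hydrogen besides its two oxygens. C7 is a methylene carbon, bearing two hydrogens, O2 and C9. C9 is a methylene carbon too, bearing H9, one other hydrogen, C7 and another methylene group. That methylene group carries the cyano group, which therefore stands on a carbon next to C9 and on none of the six ring atoms. In the alkene, C7 is the terminal methylene end of the double bond, and C9 is the inner alkene carbon, with one hydrogen and the cyano-bearing methylene group on it.

How far have H9-O3, H9-C9 and C7-O2 come at the saddle point of this step?

Counted from the minimum at the reactant end of the path, the energies are electronic, at B3LYP-D3(BJ)/def2-SVP in the gas phase; how far a bond has come is measured by the share made of its change in Wiberg bond order from end to end of the path. 50.1 kcal/mol is the barrier, +14.6 kcal/mol the reaction energy. The saddle point has H9-O3 at 1.27 Å (bond order 0.40), H9-C9 at 1.35 Å (bond order 0.43) and C7-O2 at 1.98 Å (bond order 0.38). At the saddle point the three forming and breaking bonds have come 55% of their way on the mean; its class, 208 steps computed alike, has a median of 53%, with eight of ten from 50% to 55%: this step lies at the upper edge of that span, within a point of its end. Of these steps the half with a reaction energy of +8.8 kcal/mol or under has its saddle points at a median of 52%, the other half at 53%: within a point of each other: in this class the two halves do not part; this step is of the more uphill half. Three classes, computed alike and ordered by their median reaction energies, each with that median and, behind it, the median of how far the bonds have come at its saddle points: 66 steps of the kind a 1,3-dipolar cycloaddition of a carbonyl oxide to an alkene: -52.5 kcal/mol, 21%; 62 steps of the kind a 1,3-dipolar cycloaddition of a nitrone to an imine: -12.4 kcal/mol, 44%; this step's own class, 208 steps: +8.8 kcal/mol, 53%. Eight of ten or more of the steps of this step's class keep within 3 points of its median; allow for as much on a next step of the class.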